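`O=C1N[CH2:9][C@@H:7]1[OH:8]`

The bonds of this step change within a ring of three atoms at the saddle point: C7, C9 and the hydrogen H7 that passes between them. The reactant `O=C1N[CH2:9][C@@H:7]1[OH:8]` is a four-membered lactam in which C7 carries H7 and the hydroxyl oxygen O8 and is joined to the methylene carbon C9. In the product `[O-]C(N[CH3:9])=[C:7]=[OH+:8]` the lactam ring is open. C7-C9 breaks and C7-H7 breaks, while C9-H7 forms, so that C9 ends as a methyl group on nitrogen. O8-C7, drawn single in the reactant, rises to a double bond in the product, where O8 is drawn with a positive formal charge and the former carbonyl oxygen with a negative one. The bond from C7 to the former carbonyl carbon also rises from single to double, and the lactam C=O drops to a single bond.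

The saddle point and the minima on both sides of it were optimised at B3LYP-D3(BJ)/def2-SVP in the gas phase; the other levels considered are single points on those structures. What remains open for this case is a question of numbers. How high is the barrier for this hydrogen shift with ring opening, and how does the value move when the level is changed? As to conventions, barriers are counted from the minimum at the reactant end of the path; unless something else is named they are given in electronic energy, in the gas phase, at B3LYP-D3(BJ)/def2-SVP.

The shifts are taken in turn, beginning with the dispersion term. The calculation gives that at B3LYP-D3(BJ)/def2-SVP, in electronic energy, the D3(BJ) dispersion term moves the barrier, counted from the minimum at the reactant end of the path, by 0.2 kcal/mol, which counts as about the same. For the next level, the calculation shows that going from B3LYP-D3(BJ)/def2-SVP to M06-2X/def2-TZVP//B3LYP-D3(BJ)/def2-SVP, in electronic energy in the gas phase, raises the barrier, counted from the minimum at the reactant end of the path, by 6.3 kcal/mol. For the remaining level, going from B3LYP-D3(BJ)/def2-SVP to ωB97M-V/def2-TZVP//B3LYP-D3(BJ)/def2-SVP, in electronic energy in the gas phase, raises the barrier, counted from the minimum at the reactant end of the path, by 5.8 kcal/mol.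

The barriers themselves come next, in the same sequence of levels. According to the calculation, keeping the structures of the saddle point and of the minima on both sides as B3LYP-D3(BJ)/def2-SVP gave them, the barrier in electronic energy above the minimum at the reactant end of the path in the gas phase is 59.8 kcal/mol at B3LYP-D3(BJ)/def2-SVP, 60.0 kcal/mol at B3LYP/def2-SVP, 66.1 kcal/mol at M06-2X/def2-TZVP and 65.6 kcal/mol at ωB97M-V/def2-TZVP.

The energy of the open product relative to the lactam is a separate matter. At the geometry's own level the calculation gives a reaction energy in electronic energy between the minima at the two ends of the path at B3LYP-D3(BJ)/def2-SVP in the gas phase that comes to 41.0 kcal/mol. With the dispersion term left out it gives a reaction energy in electronic energy between the minima at the two ends of the path at B3LYP/def2-SVP//B3LYP-D3(BJ)/def2-SVP in the gas phase that comes to 40.8 kcal/mol. The third level yields a reaction energy in electronic energy between the minima at the two ends of the path at M06-2X/def2-TZVP//B3LYP-D3(BJ)/def2-SVP in the gas phase that comes to 42.3 kcal/mol. The fourth level yields a reaction energy in electronic energy between the minima at the two ends of the path at ωB97M-V/def2-TZVP//B3LYP-D3(BJ)/def2-SVP in the gas phase that comes to 41.4 kcal/mol.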